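Take the alkene `COC(=O)O[CH:3]=[C:1](C)C` and read off what sits at its two carbons. C3 carries one hydrogen and the oxygen of a methyl carbonate group, while C1 carries two methyl groups. What is its partner? It is `[N-:4]=[N+:2]=[O:7]`, a chain of three atoms, with N4 at one end, O7 at the other and N2 in the middle; you will see the negative formal charge on N4 and the positive one on N2. Written out in full, the step runs `[N-:4]=[N+:2]=[O:7].COC(=O)O[CH:3]=[C:1](C)C>>COC(=O)O[C@H:3]1[O:7][N:2]=[N:4][C:1]1(C)C`. As drawn, from left to right, this step is a 1,3-dipolar cycloaddition of nitrous oxide to an alkene. Which bonds must form? There are two, one at each end of the chain: O7-C3 forms at the carbon with the carbonate oxygen, and N4-C1 forms at the carbon with the two methyl groups. What gives way? C3-C1 drops to a single bond, and O7-N2 drops to a single bond. What do you get? You get a new ring of five atoms, in which C3 now bears two oxygens and C1 now bears a nitrogen. Both barriers are electronic energies in the gas phase, counted from the separated molecules, on geometries from B3LYP-D3(BJ)/def2-SVP. 24.2 kcal/mol at B3LYP-D3(BJ)/def2-SVP, 27.6 kcal/mol at B3LYP-D3(BJ)/def2-TZVP: this step's barrier moves by +3.4 kcal/mol between the two. In its class the 284 steps computed alike have a median move of +3.4 kcal/mol; eight of ten moves range from +3.0 kcal/mol to +4.0 kcal/mol: this step lies inside that span. On a next step computed alike the B3LYP-D3(BJ)/def2-SVP barrier and the class's median together estimate the barrier that B3LYP-D3(BJ)/def2-TZVP would give, allowance 0.6 kcal/mol: in the class itself that held for eight of ten or more of the steps. Left as it stands, this step's 24.2 kcal/mol at B3LYP-D3(BJ)/def2-SVP lies 3.4 kcal/mol from its barrier at B3LYP-D3(BJ)/def2-TZVP; adding the median gives 27.6 kcal/mol and leaves 0.0 kcal/mol: within the allowance. This step belongs to the 284 steps counted.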